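`CC(=O)[C:3]#[N+:4][S-:7].CO[C@H](C)[CH:1]=[O:6]`

Notes to self on this step, for when I come back to it. In the left-hand molecule, C3 carries an acetyl group, has no hydrogen, and is joined to N4 by a triple bond. N4 sits between C3 and S7 and carries nothing else; it bears the formal plus charge. S7 is the end of that chain, has no other substituent and bears the formal minus charge. In the right-hand molecule, C1 is an aldehyde carbon: it holds one hydrogen and a double bond to O6, and its neighbour is a stereocentre that carries a methoxy group and a methyl group. The reacting atoms are a chain of three, C3, N4 and S7, and the two atoms of the carbonyl group, C1 and O6.

Written out, the step is `CC(=O)[C:3]#[N+:4][S-:7].CO[C@H](C)[CH:1]=[O:6]>>CO[C@H](C)[C@H:1]1[C:3](C(C)=O)=[N:4][S:7][O:6]1`.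

The ring of the product as drawn has five members. Across the arrow, C3-C1 is a new bond and S7-O6 is a new bond. C1-O6 drops to a single bond, and C3-N4 is drawn double on the right. The acetyl group stays on C3, the side chain with the methoxy group stays on C1, and the product carries no formal charges. Two things stay open from the drawing alone: the place of the transition state on the path, and its height.

The step drawn here, read from left to right, is a 1,3-dipolar cycloaddition of a nitrile sulfide to a carbonyl group. This way round is one of two ways in which these two partners could add; calculation alone does not settle which way such partners take in an experiment.

The path runs in one stage. Unless something else is named, barriers are counted from the complex of the two partners and given in electronic energy, in the gas phase, at B3LYP-D3(BJ)/def2-SVP. By bond order is meant the Wiberg bond order in the IAO basis.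

Look at the two pairs of atoms that the new bonds join, C3 with C1 and S7 with O6. 26% into the stretch of the path in which the bonds change, the electronic energy at B3LYP-D3(BJ)/def2-SVP in the gas phase stands at 12.8 kcal/mol above the complex of the two partners; C3-C1 is 2.19 Å long (bond order 0.19), S7-O6 is 2.67 Å long (0.11).

Where does the transition state lie? 44% of the stretch of the path in which the bonds change lies before the transition state. As for the bond orders, the two forming bonds have made 38% of their change in bond order at the transition state, on average: by that measure (under 40% early, over 60% late) it is early; where it lies on the way, in per cent of the stretch, is another measure.

How high does it stand? The calculation gives a barrier that comes to 16.4 kcal/mol in electronic energy above the complex of the two partners at B3LYP-D3(BJ)/def2-SVP in the gas phase. Beside it stands a barrier that comes to 19.1 kcal/mol in electronic energy above the complex of the two partners at ωB97M-V/def2-TZVP//B3LYP-D3(BJ)/def2-SVP in the gas phase.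

Back to C3 with C1, and S7 with O6. 50% into the stretch of the path in which the bonds change, the electronic energy at B3LYP-D3(BJ)/def2-SVP in the gas phase stands at 16.0 kcal/mol above the complex of the two partners; C3-C1 is 1.83 Å long (bond order 0.55), S7-O6 is 2.51 Å long (0.32). The path goes on beyond the point at 50% of that stretch: the energy there is still 28.2 kcal/mol above the minimum at the product end of the path. This step has a -12.2 kcal/mol reaction energy in electronic energy between the minima at the two ends of the path at B3LYP-D3(BJ)/def2-SVP in the gas phase. On the same geometries the more reliable ωB97M-V/def2-TZVP gives this step a reaction energy of -25.6 kcal/mol.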